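Start with what the forecaster could see, and what it could not. It had the two structures, the bonds that change, the level and the medium. What it lacked was every number of the calculation. You get the same view: `C[C:8]([CH3:4])=[C:5](C)/[CH:6]=[N:9]/c1cccc(C#N)c1>>C[C:8](=[CH2:4])/[C:5](C)=[CH:6]\[NH:9]c1cccc(C#N)c1`.

As drawn, from left to right, this step is a [1,5] sigmatropic shift of hydrogen from a methyl group, cis to the imine carbon and facing the lone pair of nitrogen, to the nitrogen of a 1-azadiene, giving a dienamine.

Read the drawing with me. C8 carries a plain methyl group and also the methyl carbon C4, which holds the migrating H4. C8 is double-bonded to C5. C5 bears a further methyl group and is joined to C6, and C6 is double-bonded to N9, which carries the ring with its cyano group. What must change? H4-C4 breaks and H4-N9 forms. C4-C8 rises to a double bond and C5-C6 rises to a double bond; C8-C5 drops to a single bond and C6-N9 drops to a single bond.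

So what would you reason from the structures alone? The forecaster reasoned that the open chain would have to coil up for the hydrogen to reach nitrogen. It expected the barrier to come from aligning the cyclic array of orbitals while the carbon-hydrogen bond stretched. It thought that the entropy lost on coiling would add to the free energy barrier. The forecaster judged the imine and the dienamine comparable in stability, with the dienamine perhaps slightly the less stable. It concluded that the transfer of hydrogen should be roughly symmetric, with a central transition state. The forecaster guessed one figure for the barrier and one length each for H4-C4 and H4-N9.

Now turn to the calculation. Is there a saddle point joining the two ends? The optimised structure has a single imaginary frequency of 1819i cm-1. The path runs in one stage. H4-C4 makes up 47% of the stretching of the two forming and breaking bonds in the imaginary mode, while H4-N9 makes up 53% of the stretching of the two forming and breaking bonds in the imaginary mode.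

How long are the two bonds to H4 at that point? Take the breaking bond, where you go from H4-C4 measuring 1.10 Å at the reactant end of the path to H4-C4 measuring 1.38 Å at the transition state. The forecast of 1.40 Å for H4-C4 turned out 0.02 Å too long, which counts as a hit. The forming bond ends up with H4-N9 measuring 1.02 Å at the product end of the path, and the saddle point has H4-N9 measuring 1.33 Å at the transition state. The forecast of 1.35 Å for H4-N9 turned out 0.02 Å too long, which counts as a hit.

How far have the bonds come, then? By bond order is meant the Wiberg bond order in the IAO basis, by charge the IAO charge, at B3LYP-D3(BJ)/def2-SVP. The migrating hydrogen sits between an H4-C4 bond order of 0.45 at the transition state and an H4-N9 bond order of 0.43. In the heavy-atom frame you find a C4-C8 bond order of 1.34 and a C5-C6 bond order of 1.37. Beside them stand a C8-C5 bond order of 1.38 and a C6-N9 bond order of 1.45. H4-C4 has made 53% of its change in bond order, and H4-N9 has made 49% of its change in bond order. On average the two forming and breaking bonds stand at 51% of their change in bond order, with a synchronicity of 0.96 at the transition state. The blind forecast that the transition state would be central holds: the saddle point is central.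

That leaves the energies. The setting, unless another is named: free energy (low modes after Grimme, 1 M), ωB97M-V/def2-TZVP//B3LYP-D3(BJ)/def2-SVP, the gas phase, with a barrier measured from the reactant at its lowest located minimum. What separates the two ends of the path? The calculation gives a 2.1 kcal/mol reaction energy between the reactant and the product, each at its lowest located minimum, in free energy (low modes after Grimme, 1 M) at ωB97M-V/def2-TZVP//B3LYP-D3(BJ)/def2-SVP in the gas phase. And how high is the climb to the saddle point? The answer is a barrier of 26.4 kcal/mol above the reactant at its lowest located minimum, in free energy (low modes after Grimme, 1 M) at ωB97M-V/def2-TZVP//B3LYP-D3(BJ)/def2-SVP in the gas phase. The blind forecast of 35.0 kcal/mol for the barrier in free energy (low modes after Grimme, 1 M) above the reactant at its lowest located minimum at ωB97M-V/def2-TZVP//B3LYP-D3(BJ)/def2-SVP in the gas phase turned out 8.6 kcal/mol too high.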